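`O=[C:4]=[CH:3]Br.Clc1ccccc1[CH:8]=[O:6]>>O=[C:4]1[C@H:3](Br)[C@@H:8](c2ccccc2Cl)[O:6]1`

`O=[C:4]=[CH:3]Br.FC(F)[CH:8]=[O:6]>>O=[C:4]1[C@H:3](Br)[C@@H:8](C(F)F)[O:6]1`

The pair shown is made of two reactions of a single class: from left to right as drawn, a [2+2] cycloaddition of a ketene with a carbonyl compound to a beta-lactone each time.

Single change between the two structures: the group on C8 is 2-chlorophenyl in the 2-chlorophenyl member and difluoromethyl in the difluoromethyl member. Left-hand side of the 2-chlorophenyl member: bromoketene, with C3 carrying the bromine and doubly bonded to C4, plus the aldehyde that has the 2-chlorophenyl group on C8, with C8 doubly bonded to O6. Left-hand side of the difluoromethyl member: the same bromoketene plus difluoroacetaldehyde, again with C8 doubly bonded to O6. The right-hand side of each member is one molecule, a beta-lactone with a four-membered ring. Going round that ring: C3, C4, O6, C8, and back to C3. Both members get the same new bonds: C3-C8 forms and C4-O6 forms. Gone are two double bonds: C3-C4 drops to a single bond and C8-O6 drops to a single bond. C3 and C8 are drawn as stereocentres on the right-hand side. Position of the group: directly on C8 on each side, an atom whose bonds change. On the left, C8 is the aldehyde carbon; on the right, it is the ring carbon between O6 and C3. In the 2-chlorophenyl member, a benzene ring carbon is bonded to C8, and the chlorine stands on the neighbouring ring carbon. In the difluoromethyl member, the carbon bonded to C8 carries both fluorines.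

Reactants and products keep the structures optimised at B3LYP-D3(BJ)/def2-SVP, where their harmonic frequencies are computed as well; for both members the reaction energy is taken between the separate, relaxed molecules of the two sides, right-hand side less left-hand side; the reaction energies compared come from the single level B3LYP-D3(BJ)/def2-SVP, for the gas phase; lower means more negative or less positive, and a lower member is named only where the two differ by more than 1.0 kcal/mol; the conditions behind a free energy are an ideal gas at 1 atm for each molecule, and 298.15 K; where two molecules become one, the free motion of two is traded for vibration in one, and the entropy so lost puts the reaction energy in free energy above the electronic one.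

The reaction energies in electronic energy are -33.8 kcal/mol (the 2-chlorophenyl member) and -40.4 kcal/mol (the difluoromethyl member): a difference of 6.6 kcal/mol, and the difluoromethyl member lies lower.

Taken in free energy, the reaction energy is -16.5 kcal/mol in the 2-chlorophenyl member's case and -22.3 kcal/mol in the difluoromethyl member's, so that the difluoromethyl member lies 5.8 kcal/mol lower.

On paper, the difluoromethyl member's reaction forwards and the 2-chlorophenyl member's backwards add up to an exchange, whose energy is the difluoromethyl member's reaction energy less the 2-chlorophenyl member's.

The step from electronic energy to free energy changes the reaction energy of the 2-chlorophenyl member by +17.3 kcal/mol and that of the difluoromethyl member by +18.1 kcal/mol; the difference reads -6.6 kcal/mol in electronic energy and -5.8 kcal/mol in free energy and so changes by 0.8 kcal/mol.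

In this class, where 461 pairs of 357 reactions are counted, this change of the kind of energy shifts a reaction energy by 18.1 kcal/mol and the difference within a pair by 0.3 kcal/mol, median sizes; in eight pairs out of ten the difference changes by at most 0.7 kcal/mol; ranking is possible in electronic energy for 393 pairs: in free energy the ranking comes out the same in 378, opposite in none, too close to call in 15; this pair was itself counted.

Looking ahead to the next pair of this class, no correction is applied: the difference in electronic energy is taken over in free energy, and eight times out of ten that misses by 0.7 kcal/mol or less; in 378 of the 393 ranked pairs the lower member stays the same; for a single reaction energy the median shift is 18.1 kcal/mol, two times the difference's 0.3 kcal/mol or more; what is measured is the change of the kind of energy, not the error of the harmonic treatment.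

For this pair the rule is off by 0.8 kcal/mol, a miss outside the 0.7 kcal/mol that covers eight pairs in ten; in electronic energy as in free energy, the lower reaction energy belongs to the difluoromethyl member.

How often such an estimate holds was counted on some computed cases of the class; for further cases it may hold less often.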